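How high is the barrier for `c1(ccc(cc1)-c1n2c(s[c:2](n2)[O-:9])nn1)S(=O)(c1ccccc1)=O.CNC([CH2:1][Cl:7])=O>>c1cc(ccc1)S(=O)(c1ccc(-c2n3n[c:2](sc3nn2)[O:9][CH2:1]C(=O)NC)cc1)=O.[Cl-:7]`, and how long are O9-C1 and C1-Cl7 at the transition state?

On seeing the structures, the forecaster pictured O9 of the anion attacking the methylene carbon C1 opposite the departing chloride. The forecaster judged O9 a poor nucleophile for an anion, with its charge spread over the fused rings and pulled further by the aryl sulfone. It reasoned that the adjacent amide carbonyl would activate C1 all the same. The forecaster expected ion-dipole attraction to pull the whole energy profile down relative to the separated partners, though weakly with so delocalised a charge. It expected a small positive electronic barrier as a result. The forecaster reasoned that joining two species into one would add a cost in free energy. It concluded that the barrier from the separate molecules would be the sum of the two.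

For the bonds, the forecaster expected a reaction only modestly exergonic, with a stabilised anion giving way to chloride. It argued that this would mean a central to slightly late transition state, a mistaken inference, since by Hammond's postulate a downhill step leans early rather than late. It inferred a stretched C1-Cl7 bond and an O9-C1 distance typical of oxygen attack on a chloromethylene carbon.

The step is a substitution of halide by an aryloxide.

The drawn structures name the changes. In the substrate, O9 carries the formal negative charge and is bonded to C2, a ring carbon next to sulfur. In the chloroacetamide, C1 is bonded to Cl7 and to the amide carbonyl carbon. In the product, O9 bridges C2 and C1, and Cl7 has left as chloride. O9-C1 forms and C1-Cl7 breaks.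

The energy question comes next. Barriers start from the isolated molecules, as gas-phase free energy (298 K and 1 atm, Grimme's treatment of low modes), where nothing else is named. The structures and energies were taken from OrbMol v2, a neural network potential. For this step the calculation shows a 31.1 kcal/mol barrier. The blind guess of 14.0 kcal/mol for the barrier was 17.1 kcal/mol too low. One initial conformer underlies the barrier.

The structure of the saddle point is the remaining question. GFN2-xTB supplied the Wiberg bond orders and the charges. Between the two molecules, the substrate has given up charge at the transition state, and the chloroacetamide has taken up charge at the transition state. The bond from the ring to the oxygen carries a bond order of 1.41 for C2-O9 at the saddle point. Beside it stand a bond order of 0.44 for O9-C1 and a bond order of 0.37 for C1-Cl7.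

Now the distances. The new bond appears as O9-C1 at 1.45 Å at the end of the path, against O9-C1 at 1.87 Å at the transition state. The guess of 1.95 Å for O9-C1 turned out 0.08 Å too long. The breaking bond appears as C1-Cl7 at 1.80 Å at the start of the path, beside a C1-Cl7 separation of 2.41 Å at the saddle. The forecast of 2.20 Å for C1-Cl7 proved 0.21 Å too short. The potential was fitted to ωB97M-V/def2-TZVPD.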